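`COc1cccc([C:7]#[CH:8])c1.C1CO[BH:2]O1`

The bonds to account for are C7-B2, C8-H2 and B2-H2, and they belong to this drawing: `COc1cccc([C:7]#[CH:8])c1.C1CO[BH:2]O1>>COc1cccc([C:7](=[CH2:8])[B:2]2OCCO2)c1`.

The step drawn here, read from left to right, is a hydroboration of an alkyne by a free monomeric borane, boron and hydrogen adding to one side over four centres.

On the left stands the alkyne `[CH:8]#[C:7]c1cccc(OC)c1`. It is a benzene ring with two groups on it, a methoxy group and an ethynyl group, and one ring carbon lies between the two positions that carry them. In the ethynyl group, C7 is the carbon joined to the benzene ring and C8 is the end carbon, which carries one hydrogen. The other molecule on the left is the borane `[BH:2]1OCCO1`, a five-membered ring of one boron, two oxygens and two carbons. Both oxygens are bonded to the boron, and a two-carbon chain links them on the far side of the ring. B2 carries those two oxygens and one hydrogen, H2.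

On the right stands one molecule, `[CH2:8]=[C:7]([B:2]1OCCO1)c1cccc(OC)c1`, an alkene that carries a boron ring and the methoxy-substituted benzene ring on the same carbon. C7-B2 is a new bond, and C8-H2 is a new bond as well. B2-H2 is gone: H2 passes from B2 to C8. C7-C8, a triple bond on the left, is a double bond on the right. C7 has the benzene ring, B2 and C8 as its neighbours. C8 is a methylene end with two hydrogens, and H2 is one of them. B2 has three bonds, to C7 and to the two oxygens.

The comparison is of electronic energies in the gas phase; the geometries come from B3LYP-D3(BJ)/def2-SVP and stay the same at both levels; a reaction energy is the difference between the separate, relaxed molecules of the two sides.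

This step's reaction energy is -50.9 kcal/mol at B3LYP-D3(BJ)/def2-SVP and -47.8 kcal/mol at ωB97M-V/def2-TZVP; that is a shift of +3.1 kcal/mol.

Within the class, over 155 counted steps, the median shift is +3.7 kcal/mol and eight of ten fall between +2.9 kcal/mol and +4.3 kcal/mol; this step, one of those counted, lies inside that span.

With a further step of this class in hand, its reaction energy at B3LYP-D3(BJ)/def2-SVP plus 3.7 kcal/mol stands for the one at ωB97M-V/def2-TZVP, give or take 0.8 kcal/mol, that span's farthest reach from its median; it is the shift's spread that the margin measures: how near either level comes to the true value is another matter.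

Applied to this step, the rule turns -50.9 kcal/mol into -47.2 kcal/mol (plus 3.7 kcal/mol), against -47.8 kcal/mol at ωB97M-V/def2-TZVP; the difference, 0.6 kcal/mol, is inside the margin; without the median shift the two values lie 3.1 kcal/mol apart.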